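Start with what is drawn, everyone: `FC(F)(F)[C:6]([O:2][CH2:1][C:5](Br)=[CH2:8])=[NH:3]>>FC(F)(F)[C:6](=[O:2])[NH:3][CH2:8][C:5](Br)=[CH2:1]`. A trifluoromethyl group sits on C6, the carbon that carries both O2 and N3. A bromine sits on C5, and C5 stands between C1 and C8, the two methylene ends of the allyl unit. Which bonds change? N3-C8 forms and O2-C1 breaks, while C6-O2 rises to a double bond, N3-C6 drops to a single bond, C1-C5 rises to a double bond and C5-C8 drops to a single bond. The step drawn here, read from left to right, is a [3,3]-sigmatropic rearrangement of an allylic imidate to an amide (the Overman type). Follow the atoms round and you pass O2, C1, C5, C8, N3 and C6, then back to O2. At the saddle point these reacting atoms form a ring of six atoms, in the chair shape.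

Now, what barrier would you expect from the structures alone? The forecaster reasoned that the trifluoromethyl group would loosen the breaking carbon-oxygen bond and make the shift somewhat easier. The forecaster judged that the bromine would change the barrier only slightly. The forecaster expected no stabilization of charge at the methylene ends. The barrier should then sit a little below the ordinary range for an uncatalyzed imidate. And the overall energy? The forecaster argued that the amide would be strongly favoured through its stronger carbonyl bond. The alkene would simply move position, so the step should run clearly downhill.

How high is the climb, then? One convention first: unless the sentence names something else, read every energy as electronic energy at ωB97M-V/def2-TZVP on geometries from B3LYP-D3(BJ)/def2-SVP in the gas phase and every barrier as measured from the reactant at its lowest located minimum. The calculation gives a barrier of 38.9 kcal/mol at ωB97M-V/def2-TZVP//B3LYP-D3(BJ)/def2-SVP in the gas phase, in electronic energy, above the reactant at its lowest located minimum. The blind forecast of 26.0 kcal/mol for the barrier in electronic energy above the reactant at its lowest located minimum at ωB97M-V/def2-TZVP//B3LYP-D3(BJ)/def2-SVP in the gas phase turned out 12.9 kcal/mol too low.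

What happens on the same structures at other levels? Keeping the structures of the saddle point and of the minima on both sides as B3LYP-D3(BJ)/def2-SVP gave them, the barrier in electronic energy above the reactant at its lowest located minimum in the gas phase is 34.7 kcal/mol at B3LYP-D3(BJ)/def2-SVP, 32.3 kcal/mol at B3LYP-D3(BJ)/6-31G(d), 40.3 kcal/mol at M06-2X/6-31G(d), 40.9 kcal/mol at ωB97X-D/def2-SVP and 38.9 kcal/mol at ωB97M-V/def2-TZVP. Now set these against the starting level, one at a time. From B3LYP-D3(BJ)/def2-SVP to B3LYP-D3(BJ)/6-31G(d)//B3LYP-D3(BJ)/def2-SVP the barrier, counted from the reactant at its lowest located minimum, falls by 2.4 kcal/mol; both barriers are in electronic energy in the gas phase. Next, from B3LYP-D3(BJ)/def2-SVP to M06-2X/6-31G(d)//B3LYP-D3(BJ)/def2-SVP the barrier, counted from the reactant at its lowest located minimum, rises by 5.6 kcal/mol; both barriers are in electronic energy in the gas phase. Then from B3LYP-D3(BJ)/def2-SVP to ωB97X-D/def2-SVP//B3LYP-D3(BJ)/def2-SVP the barrier, counted from the reactant at its lowest located minimum, rises by 6.2 kcal/mol; both barriers are in electronic energy in the gas phase.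

Where does the step lead? The same path carries a -19.9 kcal/mol reaction energy at B3LYP-D3(BJ)/def2-SVP in the gas phase, in electronic energy, between the minima at the two ends of the path. The step ends with a -17.0 kcal/mol reaction energy at ωB97M-V/def2-TZVP//B3LYP-D3(BJ)/def2-SVP in the gas phase, in electronic energy, between the minima at the two ends of the path. Reactant and product have a -17.4 kcal/mol reaction energy at ωB97M-V/def2-TZVP//B3LYP-D3(BJ)/def2-SVP in the gas phase, in electronic energy, between the reactant and the product, each at its lowest located minimum. The blind forecast of -18.0 kcal/mol for the reaction energy in electronic energy between the reactant and the product, each at its lowest located minimum at ωB97M-V/def2-TZVP//B3LYP-D3(BJ)/def2-SVP in the gas phase turned out 0.6 kcal/mol too low, which counts as a hit.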